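The forecaster could see the drawn structures, the list of bonds that change, and the method and medium; it could see no length, no bond order and no energy. The reactant `CC(C)(C)[C:8](=[N:4]/[H])/[C:7](C)=[N:9]\[H]` carries two imine groups side by side. C8 bears the tert-butyl group and is doubly bonded to N4, which holds H4. C7 bears a methyl group and is doubly bonded to N9, which holds H9. The products are the two nitriles `CC(C)(C)[C:8]#[N:4]` and `C[C:7]#[N:9]` and dihydrogen, `[H][H]`. Between the reactant and the products N4-H4 breaks, N9-H9 breaks and C8-C7 breaks, while H4-H9 forms. In the drawings each carbon-nitrogen double bond of the reactant stands as a triple bond in its nitrile. The reacting atoms H4, N4, C8, C7, N9 and H9 form a ring of six atoms at the transition state.

The forecaster reasoned that three bonds must loosen before the new bond between the two hydrogens can pay anything back. It thought that handing hydrogens between heteroatoms within such a cyclic array would be costly (a mistaken picture, since the two hydrogens leave their nitrogens to join each other), and it expected the barrier to be high on both counts. The forecaster argued that relief between the tert-butyl and methyl groups should take something off that barrier as the two carbons part. For the geometry, the forecaster pictured the central carbon-carbon bond stretched beyond its normal length. The two bonds from nitrogen to hydrogen were expected to be lengthened in a milder proportion. The forecaster judged that the loss of one carbon-carbon bond and two bonds to hydrogen would be roughly balanced by dihydrogen and two new pi bonds. With the two sides close in energy and every bond change partway, it concluded that the transition state should be central.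

The RGD1 data set reports no path followed from this saddle point at a DFT level; it assigned the saddle point to this reaction with a trained classifier. The saddle point and the energies are the set's: electronic energies at B3LYP-D3/TZVP in the gas phase, each side as the set optimised it, each molecule on its own. Ours, at B3LYP-D3(BJ)/def2-SVP on the set's geometries, are the bond orders (Wiberg, IAO basis) and the IAO charges.

The optimised saddle point has an N4-H4 distance of 1.46 Å at the transition state. For this bond, the forecast of 1.35 Å for N4-H4 is 0.11 Å shorter than the calculated value and counts as a hit. Its counterpart on the other nitrogen shows an N9-H9 distance of 1.46 Å, and between the two hydrogens there is an H4-H9 distance of 0.88 Å. The two imine carbons stand apart, with a C8-C7 distance of 2.34 Å. On the carbon-carbon separation: the forecast of 2.05 Å for C8-C7 is 0.29 Å shorter than the calculated value.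

The bond orders describe the same picture in shares of change. Among the breaking bonds, N4-H4 has made 64% of its change in bond order, and N9-H9 has made 64% of its change in bond order. For the central bond, C8-C7 has made 70% of its change in bond order. For the one forming bond, H4-H9 has made 51% of its change in bond order. The carbon-nitrogen bonds appear as C8-N4 with a bond order of 2.49 and C7-N9 with a bond order of 2.50. Over the set, on average the four forming and breaking bonds stand at 62% of their change in bond order. As to where the saddle point lies between the two sides, the blind forecast that the transition state would be central does not hold: the transition state is late.

The energies come next. The computed balance of the two sides is a reaction energy that comes to 17.3 kcal/mol. At this level, the separate products lie further uphill than the forecaster's guess of a rough balance had put them. The back reaction of the two nitriles with dihydrogen faces a reverse barrier above the separate products that comes to 56.9 kcal/mol. In the forward direction the calculation finds a barrier above the reactant that comes to 74.2 kcal/mol. The blind forecast of 50.0 kcal/mol for the barrier lies 24.2 kcal/mol under the calculated value.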